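Two molecules are drawn at the start. The azide `COC(=O)[N:7]=[N+:2]=[N-:1]` is a chain of three nitrogens, N7, N2 and N1, and N7 alone carries a substituent, the methyl ester group, attached through its carbonyl carbon. N1 is the bare terminal atom. The alkene `CCC(=O)/[CH:8]=[CH:5]/C` has its double bond between C8 and C5. C8 bears the propanoyl group, attached through its carbonyl carbon, and C5 bears a methyl group. The two ends of the azide, N7 and N1, can each join one alkene carbon, and the two alkene carbons carry different groups, so two pairings exist. Each pairing closes a five-membered ring of N7, N2, N1, C5 and C8.

One path is drawn as `COC(=O)[N:7]=[N+:2]=[N-:1].CCC(=O)/[CH:8]=[CH:5]/C>>CCC(=O)[C@@H:8]1[N:7](C(=O)OC)[N:2]=[N:1][C@H:5]1C`. Here N7-C8 forms and N1-C5 forms, and the propanoyl-bearing carbon ends up bonded to the substituted nitrogen. The other path is drawn as `COC(=O)[N:7]=[N+:2]=[N-:1].CCC(=O)/[CH:8]=[CH:5]/C>>CCC(=O)[C@H:8]1[N:1]=[N:2][N:7](C(=O)OC)[C@@H:5]1C`. Here N7-C5 forms and N1-C8 forms, and the propanoyl-bearing carbon ends up bonded to the terminal nitrogen, with the methyl-bearing carbon beside N7. On both paths, N7-N2 drops to a single bond and C8-C5 drops to a single bond. The same atoms take part either way; only the partners differ.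

What, then, separates the two pairings? How long are the new bonds at each saddle point, how far has each come, and which pairing carries the lower barrier? Do the two products differ in energy as well?

The two saddle points share a shape. In each, the reacting atoms form a ring of five atoms, and the arrangement is s-cis: the non-reacting carbonyl group on C8 has its oxygen on the same side of its bond to C8 as the double bond between C8 and C5. To follow the new bonds, a measure of their progress is needed: by bond order is meant the Wiberg bond order in the IAO basis, at B3LYP-D3(BJ)/def2-SVP.

Start with the pairing of C8 and N7. In the optimised structure, N7-C8 at the transition state of the propanoyl-bearing carbon at substituted nitrogen path, 2.17 Å, is longer than N1-C5, 2.04 Å. The bond orders carry the account forward: N7-C8 has made 31% of its change in bond order at the transition state of the propanoyl-bearing carbon at substituted nitrogen path, and N1-C5 has made 42% of its change in bond order.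

Now the pairing of C8 and N1, with C5 at N7. Here N7-C5 at the transition state of the propanoyl-bearing carbon at terminal nitrogen path, 2.10 Å, is shorter than N1-C8, 2.26 Å. The same measure gives two values: N7-C5 has made 34% of its change in bond order at the transition state of the propanoyl-bearing carbon at terminal nitrogen path, and N1-C8 has made 31% of its change in bond order.

The question of height can now be taken up, and it needs a convention: unless the sentence names something else, read every energy as electronic energy at ωB97M-V/def2-TZVP on geometries from B3LYP-D3(BJ)/def2-SVP in the gas phase and every barrier as measured from the separated molecules. With that in place, the two saddle points can be set side by side: going from the propanoyl-bearing carbon at substituted nitrogen path to the propanoyl-bearing carbon at terminal nitrogen path lowers the barrier in electronic energy above the separated molecules at ωB97M-V/def2-TZVP//B3LYP-D3(BJ)/def2-SVP in the gas phase by 2.7 kcal/mol, from 20.3 kcal/mol to 17.6 kcal/mol. In the calculation, the propanoyl-bearing carbon at terminal nitrogen path is favoured over the propanoyl-bearing carbon at substituted nitrogen path, of the paths computed.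

Two questions on the saddle points remain. Where do they stand along their paths? The transition state is early in both paths. And how do the two new bonds of the second pairing compare in progress? N7-C5 and N1-C8 are about equally far along at the transition state of the propanoyl-bearing carbon at terminal nitrogen path.

What of the two ring products? The reaction energy in electronic energy between the separate, relaxed molecules of the two sides at ωB97M-V/def2-TZVP//B3LYP-D3(BJ)/def2-SVP in the gas phase on the propanoyl-bearing carbon at substituted nitrogen path, -30.0 kcal/mol, and that on the propanoyl-bearing carbon at terminal nitrogen path, -29.9 kcal/mol, are about the same. The same two saddle points carry a second pair of barriers: the barrier in electronic energy above the separated molecules at B3LYP-D3(BJ)/def2-SVP in the gas phase on the propanoyl-bearing carbon at substituted nitrogen path, 12.6 kcal/mol, is higher than that on the propanoyl-bearing carbon at terminal nitrogen path, 10.6 kcal/mol.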